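`[CH3:4][OH:6].COC(=O)c1ccc(/[CH:2]=[N:8]/C)cc1`

Both reactions start from methanol, `[CH3:4][OH:6]`, with H4 on its carbon C4 and H6 on its oxygen O6. The partner is an imine with a methyl group on N8. H4 must end up on C2 and H6 on N8, which leaves formaldehyde and an amine. The one change is the group on C2, right on a reacting atom. In `C/[N:8]=[CH:2]/c1ccc(C(=O)OC)cc1` that group is 4-(methoxycarbonyl)phenyl, and in `C/N=C/C1OCCO1` it is 1,3-dioxolan-2-yl.

The forecaster reasoned that the 1,3-dioxolan-2-yl group could not conjugate with the carbon-nitrogen double bond. It reasoned that the two oxygens of this group would pull electron density from C2 and make it a better acceptor for H4. The 4-(methoxycarbonyl)phenyl group was expected to stabilise its imine by conjugation. It thought the imine would give up part of that as C2 turned tetrahedral. The forecaster judged that this loss would outweigh the gain from the ester. The forecaster concluded that the 1,3-dioxolan-2-yl member would have the lower barrier, and it guessed a figure for the gap.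

Unless something else is named, an energy here is an electronic energy at ωB97M-V/def2-TZVP on geometries from B3LYP-D3(BJ)/def2-SVP in the gas phase, and a barrier is counted from the separated molecules. The direction of the effect: the blind forecast that the 1,3-dioxolan-2-yl member would have the lower barrier holds: the barrier in electronic energy above the separated molecules at ωB97M-V/def2-TZVP//B3LYP-D3(BJ)/def2-SVP in the gas phase for the 1,3-dioxolan-2-yl member, 29.7 kcal/mol, is lower than that for the 4-(methoxycarbonyl)phenyl member, 31.3 kcal/mol. Side by side, the barrier in electronic energy above the separated molecules at ωB97M-V/def2-TZVP//B3LYP-D3(BJ)/def2-SVP in the gas phase of the 1,3-dioxolan-2-yl member lies 1.6 kcal/mol below that of the 4-(methoxycarbonyl)phenyl member. The blind forecast of 2.0 kcal/mol for the gap by which the 1,3-dioxolan-2-yl member would lie below the other, both barriers taken in electronic energy above the separated molecules at ωB97M-V/def2-TZVP//B3LYP-D3(BJ)/def2-SVP in the gas phase, came out 0.4 kcal/mol too large, which counts as a hit.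

Now the transition states. The charges are IAO charges and the bond orders are of Wiberg's kind, in the IAO basis, at B3LYP-D3(BJ)/def2-SVP. Start at C2, the atom that carries the change: the charge on C2 at the transition state of the 1,3-dioxolan-2-yl member, -0.02 e, is more negative than that at the transition state of the 4-(methoxycarbonyl)phenyl member, 0.01 e. For the other reacting atoms, the two members are about the same in the charge on H4, the charge on C4, the charge on O6, the charge on H6 and the charge on N8, all at the transition state.

H4 is the hydrogen that moves onto C2. H4-C4 and H4-C2 are about equally far along at the transition state of the 4-(methoxycarbonyl)phenyl member, and H4-C4 and H4-C2 are about equally far along at the transition state of the 1,3-dioxolan-2-yl member. The other hydrogen, H6, moves from O6 to N8. O6-H6 and H6-N8 are about equally far along at the transition state of the 4-(methoxycarbonyl)phenyl member, and at the transition state of the 1,3-dioxolan-2-yl member, O6-H6 and H6-N8 are about equally far along. Between the two hydrogens, H6-N8 is further along than H4-C2 at the transition state of the 4-(methoxycarbonyl)phenyl member, and at the transition state of the 1,3-dioxolan-2-yl member, H4-C2 is less advanced than H6-N8.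

Taking all four bonds at once, the mean share of their change in bond order that the four forming and breaking bonds have made at the transition state of the 4-(methoxycarbonyl)phenyl member, 56%, is larger than that at the transition state of the 1,3-dioxolan-2-yl member, 49%. On how evenly they change, the synchronicity at the transition state of the 4-(methoxycarbonyl)phenyl member, 0.79, is smaller than that at the transition state of the 1,3-dioxolan-2-yl member, 0.85. The transition state is central in both members.

The step ends at formaldehyde and the amine, and the reaction energy in electronic energy between the separate, relaxed molecules of the two sides at ωB97M-V/def2-TZVP//B3LYP-D3(BJ)/def2-SVP in the gas phase for the 1,3-dioxolan-2-yl member, -2.2 kcal/mol, is lower than that for the 4-(methoxycarbonyl)phenyl member, 2.8 kcal/mol. Finally, the barrier in electronic energy above the separated molecules at B3LYP-D3(BJ)/def2-SVP in the gas phase for the 4-(methoxycarbonyl)phenyl member, 21.1 kcal/mol, is higher than that for the 1,3-dioxolan-2-yl member, 17.7 kcal/mol.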